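The question is what replacing the hydrogen on the dipole carbon of a nitrile oxide by chlorine does to its cycloaddition with an allyl group on a maleimide nitrogen, and what the transition state shows.

Both reactions use the same alkene, `[CH2:2]=[CH:7]CN1C(=O)C=CC1=O`, and it reacts through its terminal double bond. The partner is `[O-:3][N+:4]#[C:1]Cl` in the chloro member and `[CH:1]#[N+:4][O-:3]` in the hydrogen member. The dipole carbon C1 bears the chlorine or the hydrogen, and this is the only difference between the two reactions. The varied group therefore sits directly on an atom that gains a bond. On the alkene side, C2 is a bare methylene end, and C7 carries the methylene group that leads to the ring nitrogen. The maleimide ring takes part in no bond change. C1-C7 and O3-C2 form, C1-N4 drops to a double bond, and C7-C2 drops to a single bond. The product is a new five-membered ring made of C1, N4, O3, C2 and C7.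

From these structures, the forecaster reasoned that the main interaction would run from the filled alkene orbital to the empty orbital of the dipole. The forecaster argued that chlorine would pull on C1 and lower that empty orbital, which should tighten the interaction. The forecaster inferred that C1 would become more electrophilic toward C7. Against this, a substituent on C1 would make the necessary bending of the dipole somewhat more costly than in the parent. The forecaster expected the electronic gain to outweigh that cost, so the chloro member should have the lower barrier, and the forecaster guessed a definite size for the gap.

Barriers are counted from the separated molecules; unless something else is named they are given in electronic energy, in the gas phase, at ωB97M-V/def2-TZVP//B3LYP-D3(BJ)/def2-SVP. On the order of the two barriers, the blind forecast that the chloro member would have the lower barrier holds: the barrier in electronic energy above the separated molecules at ωB97M-V/def2-TZVP//B3LYP-D3(BJ)/def2-SVP in the gas phase for the chloro member, 8.2 kcal/mol, is lower than that for the hydrogen member, 14.3 kcal/mol. The blind forecast of 1.5 kcal/mol for the gap by which the chloro member would lie below the other, both barriers taken in electronic energy above the separated molecules at ωB97M-V/def2-TZVP//B3LYP-D3(BJ)/def2-SVP in the gas phase, came out 4.6 kcal/mol too small. Between the two members, the barrier in electronic energy above the separated molecules at ωB97M-V/def2-TZVP//B3LYP-D3(BJ)/def2-SVP in the gas phase of the chloro member lies 6.1 kcal/mol below that of the hydrogen member.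

The transition states come next, and the reacting atoms form a ring of five atoms in each. By bond order is meant the Wiberg bond order in the IAO basis, by charge the IAO charge, at B3LYP-D3(BJ)/def2-SVP. The chlorine stands on C1, one end of C1-C7. The other new bond is O3-C2. Across these two bonds and the atoms O3, C7 and C2, the two members are about the same in the share of its change in bond order that C1-C7 has made, the share of its change in bond order that O3-C2 has made, the charge on O3, the charge on C7 and the charge on C2, all at the transition state. The transition state is early in both members. On C1, the atom bearing the varied group, the charge on C1 at the transition state of the hydrogen member, -0.15 e, is more negative than that at the transition state of the chloro member, -0.06 e.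

The remaining questions concern the end of the step and the level that supplied the geometries. For the finished ring, the reaction energy in electronic energy between the separate, relaxed molecules of the two sides at ωB97M-V/def2-TZVP//B3LYP-D3(BJ)/def2-SVP in the gas phase for the hydrogen member, -50.4 kcal/mol, is higher than that for the chloro member, -61.7 kcal/mol. Finally, for the level of the geometries, the barrier in electronic energy above the separated molecules at B3LYP-D3(BJ)/def2-SVP in the gas phase for the chloro member, 2.7 kcal/mol, is lower than that for the hydrogen member, 9.3 kcal/mol.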